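`C[SiH:1](C)[CH2:9][C:5](c1ccc(OC(F)(F)F)cc1)=[O:7]`

Student: How does the dimethylsilyl group get from carbon to oxygen in this ketone, where does the transition state lie, and how high is the barrier?

Tutor: Let us start with what the drawing tells us, and take the atoms one at a time. Si1 carries two methyl groups and one hydrogen, and its fourth bond goes to C9. C9 is a methylene carbon, and its other neighbour is C5. C5 is the carbonyl carbon: it has a double bond to O7 and a single bond to a benzene ring. That ring bears a trifluoromethoxy group para to C5. So the silicon atom is bound to the carbon next to the carbonyl group, and the chain of reacting atoms runs Si1, C9, C5, O7.

Written out with its labels, the step is `C[SiH:1](C)[CH2:9][C:5](c1ccc(OC(F)(F)F)cc1)=[O:7]>>C[SiH:1](C)[O:7][C:5](c1ccc(OC(F)(F)F)cc1)=[CH2:9]`. As drawn, from left to right, this step is a 1,3-shift of a silyl group from carbon to oxygen.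

Now compare the two sides atom by atom. On the right, Si1-O7 is a new bond and Si1-C9 is lost. C9-C5 rises to a double bond, and C5-O7 drops to a single bond. The methyl groups on Si1, its hydrogen and the ring with its trifluoromethoxy group are drawn alike on both sides. The silicon atom now stands on O7, and C9 has become a terminal methylene carbon.

The drawing leaves open the energy and the geometry along the way, and for those we turn to the calculation. Two conventions come with it. Unless something else is named, an energy here is an electronic energy at B3LYP-D3(BJ)/def2-SVP in the gas phase, and a barrier is counted from the minimum at the reactant end of the path. The bond orders are of Wiberg's kind, in the IAO basis.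

Look at Si1-O7 and Si1-C9: at 2% of the stretch of the path in which the bonds change the electronic energy at B3LYP-D3(BJ)/def2-SVP in the gas phase is 9.6 kcal/mol above the minimum at the reactant end of the path, with Si1-O7 at 2.58 Å (bond order 0.06), Si1-C9 at 1.93 Å (0.81).

The saddle point comes next. Where does the transition state lie? The transition state comes at 62% of the stretch of the path in which the bonds change. And what kind of transition state is it: early, central or late? Judged by how far the bond changes have come at the transition state, 55% on average (under 40% early, over 60% late), the transition state is central; the per cent of the stretch says where it lies on the way, which is another measure. The path runs in one stage.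

How high is that transition state? The calculation finds a barrier in electronic energy above the minimum at the reactant end of the path at B3LYP-D3(BJ)/def2-SVP in the gas phase that comes to 30.9 kcal/mol. Right beside it stands a barrier in electronic energy above the minimum at the reactant end of the path at ωB97M-V/def2-TZVP//B3LYP-D3(BJ)/def2-SVP in the gas phase that comes to 27.2 kcal/mol.

Look once more at Si1-O7 and Si1-C9: at 74% of the stretch of the path in which the bonds change the electronic energy at B3LYP-D3(BJ)/def2-SVP in the gas phase is 27.8 kcal/mol above the minimum at the reactant end of the path, with Si1-O7 at 1.88 Å (bond order 0.56), Si1-C9 at 2.40 Å (0.21). At 74% of that stretch the path is not yet at its end: the energy there lies 35.0 kcal/mol above the minimum at the product end of the path. For the whole step the calculation gives a reaction energy of -7.2 kcal/mol in electronic energy between the minima at the two ends of the path at B3LYP-D3(BJ)/def2-SVP in the gas phase.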